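Student: How close can a forecast from the structures alone come for the step `C/[CH:9]=[CH:3]/[CH:6]=[CH:2]/Cl.c1coc([CH:5]=[O:8])n1>>C[C@H:9]1[CH:3]=[CH:6][C@@H:2](Cl)[O:8][C@H:5]1c1ncco1`?

Tutor: The forecaster reasoned that C9-C5 and C2-O8 should form in one event, with the two bonds very unevenly matched. Let us fix what is drawn before following that thought. The step drawn here, read from left to right, is a hetero-Diels-Alder reaction of a diene with a heterodienophile. Partner A is `C/[CH:9]=[CH:3]/[CH:6]=[CH:2]/Cl`, which bears C2, C3, C6 and C9, and partner B is `[O:8]=[CH:5]c1ncco1`, which bears C5 and O8. C9 carries the methyl group and C2 carries the chlorine. C5 carries the five-membered ring and is double-bonded to O8. Closing C9-C5 and C2-O8 gives a product ring of six atoms.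

Now back to the reasoning. The forecaster reasoned that the oxygen and the electron-poor ring should make C5 electrophilic. It argued that the methyl on C9 should raise the electron density at that end, so C9-C5 should lead, though the premise is probably mistaken, since a terminal methyl tends to push a diene's π density towards the far end. It thought that the chlorine on C2 should support cation-like character there while O8 was still distant. The forecaster expected a clear gap between the two lengths at the transition state, with C2-O8 the longer. It judged that the transition state should be central overall.

For the barrier, the forecaster reasoned that a carbon-oxygen double bond should be a poor partner for a diene. It also reasoned that bringing two molecules together should cost heavily in free energy. It expected the electron-poor ring to ease the electronic part somewhat. From these considerations it guessed a figure for the barrier.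

Now for the calculation, starting with the geometry. The optimised transition state carries a single imaginary frequency of 542i cm-1, and its carbon end has C9-C5 measuring 2.04 Å at the transition state. The forecast of 2.05 Å for C9-C5 came out 0.01 Å too long, which counts as a hit. At the oxygen end the structure has C2-O8 measuring 1.97 Å, and the forecast of 2.50 Å for C2-O8 came out 0.53 Å too long. The guess of a clear gap between the lengths, with C2-O8 the longer, did not hold: C2-O8 is slightly the shorter. For comparison, the finished ring has C9-C5 measuring 1.54 Å at the product end of the path and C2-O8 measuring 1.37 Å.

How far have the bonds come at that point? A word on terms: by bond order is meant the Wiberg bond order in the IAO basis, by charge the IAO charge, at B3LYP-D3(BJ)/def2-SVP. The new ring bonds show a bond order of 0.46 for C9-C5 at the transition state and a bond order of 0.39 for C2-O8. From the drawing, C3-C6 rises to a double bond, while C9-C3, C6-C2 and C5-O8 each drop to a single bond. The saddle point has a bond order of 1.48 for C3-C6, a bond order of 1.33 for C9-C3 and a bond order of 1.38 for C6-C2. The old carbonyl bond stands at a bond order of 1.38 for C5-O8. C9-C5 stands at 48% of its change in bond order, and C2-O8 stands at 37% of its change in bond order. On average the two forming bonds stand at 42% of their change in bond order. As for the look of the transition state, the blind forecast that the transition state would be central holds: the transition state is central.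

Charge moves between the molecules on the way there. Partner A has given up 0.26 e of charge at the transition state, and partner B has taken up 0.26 e of charge at the transition state. Turning to the frontier orbitals, the gap from the HOMO of partner A to the LUMO of partner B at B3LYP-D3(BJ)/def2-SVP, 3.9 eV, is smaller than the gap from the HOMO of partner B to the LUMO of partner A at B3LYP-D3(BJ)/def2-SVP, 6.5 eV.

That leaves the energies. For these, the setting, unless another is named: free energy (harmonic, 1 M), ωB97M-V/def2-TZVP//B3LYP-D3(BJ)/def2-SVP, the gas phase, with a barrier measured from the separated molecules. Across the whole step the calculation gives a reaction energy of -11.1 kcal/mol in free energy (harmonic, 1 M) between the separate, relaxed molecules of the two sides at ωB97M-V/def2-TZVP//B3LYP-D3(BJ)/def2-SVP in the gas phase. Reaching the saddle point means bending both molecules: the electronic distortion energy of partner A at B3LYP-D3(BJ)/def2-SVP in the gas phase, 28.7 kcal/mol, is larger than that of partner B, 14.1 kcal/mol. Set against that cost is an electronic interaction energy of -25.3 kcal/mol between the two distorted partners at the transition state at B3LYP-D3(BJ)/def2-SVP in the gas phase. The 28.7 kcal/mol of electronic energy to distort partner A, the 14.1 kcal/mol of electronic energy to distort partner B and the electronic interaction energy of -25.3 kcal/mol between them add up to the barrier of 17.5 kcal/mol in electronic energy above the separated molecules at B3LYP-D3(BJ)/def2-SVP in the gas phase. The step as a whole carries a barrier that comes to 34.8 kcal/mol in free energy (harmonic, 1 M) above the separated molecules at ωB97M-V/def2-TZVP//B3LYP-D3(BJ)/def2-SVP in the gas phase. The blind forecast of 30.0 kcal/mol for the barrier in free energy (harmonic, 1 M) above the separated molecules at ωB97M-V/def2-TZVP//B3LYP-D3(BJ)/def2-SVP in the gas phase came out 4.8 kcal/mol too low.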